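`C[C:2](C)=[N+:1]=[N-:4].CC(=O)N(C)C[C:5]#[CH:7]`

The forecaster thought of C2 as the nucleophilic end of the dipole on seeing `C[C:2](C)=[N+:1]=[N-:4].CC(=O)N(C)C[C:5]#[CH:7]>>CC(=O)N(C)C[C:5]1=[CH:7][N:4]=[N:1][C:2]1(C)C`. The step drawn here, read from left to right, is a 1,3-dipolar cycloaddition of a diazo compound to an alkyne. Partner A is `C[C:2](C)=[N+:1]=[N-:4]`, which bears N1, C2 and N4, and partner B is `[CH:7]#[C:5]CN(C)C(C)=O`, which bears C5 and C7.

I read the drawing before anything else. C2 bears two methyl groups. C5 bears a methylene joined to the amide nitrogen. C7 bears only a hydrogen. Two new bonds must form, C2-C5 and N4-C7. The product ring has five atoms. I commit to that reading and go to the forecast.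

The forecaster reasoned that the two methyl groups would raise the donor character of C2. From that it expected C2-C5 to be the shorter of the two forming bonds at the transition state. The forecaster argued that the methyl groups on C2 would meet the substituted arm on C5. That meeting should keep C2-C5 somewhat longer than in an unhindered case. It should also raise the barrier. The forecaster judged that N4 would reach the bare C7 freely but would stay electronically behind. The forecaster assumed that an amide one methylene away from C5 would do little to the alkyne. The forecaster reasoned that turning two pi bonds into two sigma bonds would release much energy. It concluded that the transition state should be early, with both forming bonds still long. The barrier should stand somewhat above that of an unhindered pair of the same kind.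

Now I go to the saddle point. The calculation locates it with a single imaginary frequency of 435i cm-1. I take C2-C5 and write down a C2-C5 distance of 2.33 Å at the transition state. The forecast of 2.30 Å for C2-C5 proved 0.03 Å too short, which counts as a hit. Next I take N4-C7, and the optimised structure has an N4-C7 distance of 2.28 Å. The forecast of 2.45 Å for N4-C7 proved 0.17 Å too long. At the other end of the path I note a C2-C5 distance of 1.51 Å at the product end of the path and an N4-C7 distance of 1.43 Å.

How far have the bonds come? I need a measure, and I fix it now: by bond order is meant the Wiberg bond order in the IAO basis, by charge the IAO charge, at B3LYP-D3(BJ)/def2-SVP. The two new bonds show a C2-C5 bond order of 0.27 at the transition state and an N4-C7 bond order of 0.26. The two forming bonds have made 25% of their change in bond order on average. The blind forecast that the transition state would be early holds: the transition state is early. Inside the partners I find a C2-N1 bond order of 1.29 at the transition state, a C5-C7 bond order of 2.57 and an N1-N4 bond order of 2.28. At the transition state, C2-C5 and N4-C7 are about equally far along, and I record a synchronicity of 0.92 at the transition state. Along the path the bonds change in one stage.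

Energy is my last question. Unless something else is named, barriers are counted from the separated molecules and given in electronic energy, in the gas phase, at ωB97M-V/def2-TZVP//B3LYP-D3(BJ)/def2-SVP. I split the climb into its parts: the 15.4 kcal/mol of electronic energy to distort partner A, the 11.4 kcal/mol of electronic energy to distort partner B and the electronic interaction energy of -20.1 kcal/mol between them add up to the barrier of 6.7 kcal/mol in electronic energy above the separated molecules at B3LYP-D3(BJ)/def2-SVP in the gas phase. The whole step comes with a -63.1 kcal/mol reaction energy at ωB97M-V/def2-TZVP//B3LYP-D3(BJ)/def2-SVP in the gas phase, in electronic energy, between the separate, relaxed molecules of the two sides. For the height itself I settle on a barrier of 10.4 kcal/mol at ωB97M-V/def2-TZVP//B3LYP-D3(BJ)/def2-SVP in the gas phase, in electronic energy, above the separated molecules. The blind forecast of 17.0 kcal/mol for the barrier in electronic energy above the separated molecules at ωB97M-V/def2-TZVP//B3LYP-D3(BJ)/def2-SVP in the gas phase proved 6.6 kcal/mol too high.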